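The exam question asks how the reaction `COC[NH2+:3][BH3-:6].Fc1cc(F)cc([CH:5]=[O:4])c1>>COC[NH:3][BH2:6].Fc1cc(F)cc([CH2:5][OH:4])c1` runs from the reactant end of its path to the product end. Two bonds have to be made, H3-O4 and H6-C5, and two have to be broken, H3-N3 and B6-H6. As drawn, from left to right, this step is a transfer of two hydrogens from an amine borane to a carbonyl group. The amine borane `COC[NH2+:3][BH3-:6]` carries H3 on N3 and H6 on B6, and N3 and B6 are bonded to each other. N3 also carries a second hydrogen and the methoxymethyl group, and B6 carries two other hydrogens. The carbonyl partner `Fc1cc(F)cc([CH:5]=[O:4])c1` has C5 doubly bonded to O4. Its ring is six-membered and bears two fluorine atoms. H3 has to move from N3 to O4, and H6 has to move from B6 to C5. C5-O4 drops to a single bond. The right side of the reaction holds `COC[NH:3][BH2:6]`, where N3 and B6 stay bonded, and `Fc1cc(F)cc([CH2:5][OH:4])c1`, where O4 carries the former H3 and C5 carries the former H6. Counting hydrogens as drawn, N3 goes from two to one and B6 from three to two. O4 goes from none to one, and C5 goes from one to two. The methoxymethyl group on N3 and the two fluorine atoms are drawn alike on both sides.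

For the path, energies are given in electronic energy at B3LYP-D3(BJ)/def2-SVP in the gas phase and a barrier is counted from the complex of the two partners, unless something else is named. Bond orders are Wiberg bond orders in the IAO basis and charges are IAO charges. The atoms to watch along the path are H3, with N3 and O4, and H6, with B6 and C5. At 2% of the stretch of the path in which the bonds change, the electronic energy at B3LYP-D3(BJ)/def2-SVP in the gas phase is 4.1 kcal/mol above the complex of the two partners, with H3-O4 at 1.73 Å (bond order 0.08), H6-C5 at 2.01 Å (0.07), H3-N3 at 1.04 Å (0.81), B6-H6 at 1.23 Å (0.88).

Where does the transition state lie? The transition state lies at 39% of the stretch of the path in which the bonds change. How high does that point stand? The calculation gives an 11.0 kcal/mol barrier at B3LYP-D3(BJ)/def2-SVP in the gas phase, in electronic energy, above the complex of the two partners, with a 14.4 kcal/mol barrier at ωB97M-V/def2-TZVP//B3LYP-D3(BJ)/def2-SVP in the gas phase, in electronic energy, above the complex of the two partners beside it. How far have H3-O4, H6-C5, H3-N3 and B6-H6 come at that point? At the transition state the four forming and breaking bonds stand, on average, at 39% of their change in bond order; under 40% counts as early and over 60% as late, so it is early; the per cent of the stretch measures something else, the place on the way. Along the path the bonds change in one stage.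

Now look at H3-O4 and H6-C5 on the forming side, and H3-N3 and B6-H6 on the breaking side, at a point beyond the transition state. At 51% of the stretch of the path in which the bonds change, the electronic energy at B3LYP-D3(BJ)/def2-SVP in the gas phase is 3.1 kcal/mol above the complex of the two partners, with H3-O4 at 1.03 Å (bond order 0.64), H6-C5 at 1.17 Å (0.72), H3-N3 at 1.48 Å (0.23), B6-H6 at 1.57 Å (0.21). At 51% of that stretch the path is not yet at its end: the energy there lies 18.1 kcal/mol above the minimum at the product end of the path. The step has a reaction energy of -15.0 kcal/mol at B3LYP-D3(BJ)/def2-SVP in the gas phase, in electronic energy, between the minima at the two ends of the path.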